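Student: How high is the barrier of `C[S:7]c1ccoc1.Fc1ccc([C:6](=[O:8])[O:4][OH:3])cc1>>C[S@:7](c1ccoc1)=[O:3].Fc1ccc([C:6]([OH:8])=[O:4])cc1`, and how far does that number differ from one level of theory to another?

Tutor: Begin with the bonds. S7-O3 forms and H3-O8 forms, while O3-O4 breaks and O3-H3 breaks. That makes two bonds formed and two broken. The step drawn here, read from left to right, is an oxidation of a sulfide or thiophene at sulfur by a peracid.

Now read the two molecules from the drawing. S7 carries a methyl group and a five-membered ring with one oxygen in it, and on the left it has no bond to oxygen. In the other molecule, O3 bears H3 and is joined to O4. O4 is joined to C6, which also carries the carbonyl oxygen O8 and a fluorinated benzene ring. On the right, O3 is bonded to S7 and the former H3 is bonded to O8. C6 keeps both of its oxygens: C6-O8 drops to a single bond and O4-C6 rises to a double bond.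

The saddle point and the minima on both sides were optimised at B3LYP-D3(BJ)/def2-SVP. Every other level here is a single point on those geometries, and two such levels are at hand: M06-2X/6-31G(d) and M06-2X/def2-TZVP. What does each of them do to the barrier? And how high is the barrier at each level?

Barriers are counted from the separated molecules; unless something else is named they are given in electronic energy, in the gas phase, at B3LYP-D3(BJ)/def2-SVP. In the calculation, set against B3LYP-D3(BJ)/def2-SVP, M06-2X/6-31G(d)//B3LYP-D3(BJ)/def2-SVP raises the barrier, counted from the separated molecules, by 12.7 kcal/mol, both in electronic energy in the gas phase. For the other single point, the computed result is that set against B3LYP-D3(BJ)/def2-SVP, M06-2X/def2-TZVP//B3LYP-D3(BJ)/def2-SVP raises the barrier, counted from the separated molecules, by 13.9 kcal/mol, both in electronic energy in the gas phase.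

Now to the barriers themselves. As the calculation has it, with the saddle point and the minima on both sides kept as optimised at B3LYP-D3(BJ)/def2-SVP, the barrier in electronic energy above the separated molecules in the gas phase comes to 3.7 kcal/mol at B3LYP-D3(BJ)/def2-SVP, 16.4 kcal/mol at M06-2X/6-31G(d) and 17.6 kcal/mol at M06-2X/def2-TZVP.

One question remains: what separates the two sides of the reaction at each level? The calculation has a reaction energy of -28.6 kcal/mol in electronic energy between the separate, relaxed molecules of the two sides at B3LYP-D3(BJ)/def2-SVP in the gas phase. Next stands a reaction energy of -29.9 kcal/mol in electronic energy between the separate, relaxed molecules of the two sides at M06-2X/6-31G(d)//B3LYP-D3(BJ)/def2-SVP in the gas phase. Last comes a reaction energy of -42.4 kcal/mol in electronic energy between the separate, relaxed molecules of the two sides at M06-2X/def2-TZVP//B3LYP-D3(BJ)/def2-SVP in the gas phase. M06-2X/def2-TZVP puts the barriers of this class too high, and here B3LYP-D3(BJ)/def2-SVP happens to be the better guide: in the gas phase it gives this step an electronic barrier of 3.7 kcal/mol above the separated molecules.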